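Read from the drawing `CC(C)(C1CCC1)[C:4]#[CH:8].C[B:2](Cl)[Cl:1]>>CC(C)(C1CCC1)/[C:4](=[CH:8]/[B:2](C)Cl)[Cl:1]`, the alkyne carbon C4 carries a quaternary carbon bearing two methyl groups and a cyclobutyl group, and the other alkyne carbon, C8, carries one hydrogen. The boron atom B2 carries a methyl group and two chlorines; Cl1 is the chlorine that moves to carbon, and the other stays on boron. Partner A is `[CH:8]#[C:4]C(C)(C)C1CCC1`, which bears C4 and C8, and partner B is `C[B:2](Cl)[Cl:1]`, which bears Cl1 and B2. The step drawn here, read from left to right, is a haloboration of an alkyne, boron and the halogen adding to one side over four centres.

The drawing fixes the bookkeeping. C8-B2 forms at the carbon that keeps its hydrogen, C4-Cl1 forms at the carbon next to the quaternary centre, and B2-Cl1 breaks. C8-C4 is drawn triple on the left and double on the right. What the drawing leaves open concerns progress and cost. How long are the three bonds at the transition state? How far has each come in its change? Does the new carbon-boron contact run in advance of the new carbon-chlorine contact, or do the two keep pace? Which partner pays the greater price for being bent into shape? How high is the barrier, and where does the step end?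

The optimised saddle point has 1.66 Å for C8-B2 and 2.52 Å for C4-Cl1 and 1.99 Å for B2-Cl1 at the transition state. For the breaking bond the reference is B2-Cl1 measuring 1.77 Å at the reactant end of the path; for the forming bonds it is C8-B2 measuring 1.55 Å at the product end of the path and C4-Cl1 measuring 1.77 Å. The bond orders are of Wiberg's kind, in the IAO basis and the charges are IAO charges, at B3LYP-D3(BJ)/def2-SVP. The alkyne link at the saddle point has a bond order of 2.13 for C8-C4 at the transition state. Turning to the progress of the three reacting bonds, C8-B2 has made 68% of its change in bond order, C4-Cl1 has made 21% of its change in bond order and B2-Cl1 has made 38% of its change in bond order. Between the two new bonds, at the transition state, C4-Cl1 is less advanced than C8-B2. Where does the saddle point lie between the two ends of the path? On average the three forming and breaking bonds stand at 42% of their change in bond order at the transition state, and this is a central transition state.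

What happens to the charges on the atoms that meet in the new carbon-chlorine bond? The path opens with C4 with a charge of -0.02 e at the reactant end of the path and Cl1 with a charge of -0.07 e. The saddle point has C4 with a charge of 0.22 e at the transition state and Cl1 with a charge of -0.23 e.

The questions of cost need energies. Energies are given in enthalpy at ωB97M-V/def2-TZVP//B3LYP-D3(BJ)/def2-SVP in the gas phase and a barrier is counted from the complex of the two partners, unless something else is named. For the price of bending each partner, the electronic distortion energy of partner B at B3LYP-D3(BJ)/def2-SVP in the gas phase, 30.6 kcal/mol, is larger than that of partner A, 19.8 kcal/mol. Against these two costs stands an electronic interaction energy of -42.1 kcal/mol between the two distorted partners at the transition state at B3LYP-D3(BJ)/def2-SVP in the gas phase. For the step as drawn, the climb comes out as a 16.4 kcal/mol barrier at ωB97M-V/def2-TZVP//B3LYP-D3(BJ)/def2-SVP in the gas phase, in enthalpy, above the complex of the two partners. The calculation closes the path with a -5.9 kcal/mol reaction energy at ωB97M-V/def2-TZVP//B3LYP-D3(BJ)/def2-SVP in the gas phase, in enthalpy, between the minima at the two ends of the path.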